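`C[C@H:1]1[CH:5]=[CH:9][C@@H:6]1C`

Four bonds are the ones to watch in this step, C1-C6, C1-C5, C5-C9 and C9-C6, and you find them all in `C[C@H:1]1[CH:5]=[CH:9][C@@H:6]1C>>C/[CH:1]=[CH:5]/[CH:9]=[CH:6]/C`. As drawn, from left to right, this step is an electrocyclic ring opening of a cyclobutene.

What stands on the left? A ring of four carbon atoms holding one double bond. Walk round it and you meet C1, C5, C9 and C6 in that order, with C6 joined back to C1. And on the right? An open chain of six carbon atoms with two double bonds, a hexadiene. Read along that chain and you pass a methyl carbon, C1, C5, C9, C6 and a second methyl carbon.

Now compare the two sides bond by bond. Which bond is lost? C1-C6 breaks, and that opens the ring. Which bonds change their order? C1-C5 rises to a double bond. C9-C6 rises to a double bond as well. C5-C9 drops to a single bond. So the double bond of the ring ends up as the single bond in the middle of the chain. Does any new connection appear? You find none: every pair of bonded atoms in the chain is already bonded in the ring. The count for you to keep is one bond that breaks and three that change their order.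

What do the reacting atoms carry? C1 and C6, the two ends of the breaking bond, each bear one methyl group and one hydrogen. C5 and C9 each bear one hydrogen and nothing else. Each methyl group therefore stands next to a carbon of the ring's double bond: the one on C1 beside C5, the one on C6 beside C9. You meet no atom other than carbon and hydrogen anywhere in the molecule. C1 and C6 are drawn as stereocentres on the left, and on the right the double bonds C1-C5 and C9-C6 are both drawn trans.

The path has been followed from the saddle point down to both ends, to the ring and to the chain. So where on that path does the saddle point of this step lie, and where does that place it among the steps of its class?

A bond's progress is the share made of its change in Wiberg bond order from end to end of the path; the energies, electronic, in the gas phase, at B3LYP-D3(BJ)/def2-SVP, count from the minimum at the reactant end of the path. 31.3 kcal/mol is the barrier, -11.7 kcal/mol the reaction energy. The saddle point in numbers: C1-C6 2.16 Å (bond order 0.57). The 210 steps of its class, computed alike, have a median of 45% for how far the breaking bond has come at the saddle point, and eight of ten lie between 41% and 49%; here it is 45%: this step lies inside that span. Up to a reaction energy of -9.5 kcal/mol, their median, these steps make up the more downhill half, with saddle points at a median of 46%; the other half at 43%: 3 points apart, the more downhill half the further along, but step by step no tie bears it out (a correlation of +0.08 between reaction energy and progress): in this class the two halves do not part clearly; this step is of the more downhill half. The 87 classes computed alike, cut in three by their median reaction energies: in the most downhill third (-107.9 kcal/mol to -31.5 kcal/mol) the classes' saddle points lie at a median of 27%, in the middle third at 39%, in the third at the uphill end (-9.5 kcal/mol to +39.7 kcal/mol) at 51%; this step's class, at -9.5 kcal/mol, is of the last third; for related steps textbooks know this direction, the more downhill the earlier the saddle point, as the Hammond postulate; inside this step's own class, as said, the halves do not show it. Eight of ten or more of the steps of this step's class keep within 4 points of its median; allow for as much on a next step of the class.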